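Three bonds have to change, and the labels in this drawing name them: `CC[S:3]([CH2:6][CH3:7])=[N:4]S(=O)(=O)c1ccc(F)cc1>>[CH2:7]=[CH2:6].CC[S:3][NH:4]S(=O)(=O)c1ccc(F)cc1`. The step drawn here, read from left to right, is a syn elimination of a sulfilimine over five centres, the nitrogen taking the beta hydrogen, giving an alkene and a sulfenamide. N4-H7 forms, C7-H7 breaks and C6-S3 breaks. H7 passes from C7 to N4, and C7-C6 rises to a double bond. The sulfur-nitrogen bond is drawn double in the reactant and single in the sulfenamide. In the reactant, S3 carries two ethyl groups and N4. One of these ethyl groups is the reacting one: C6 is its methylene carbon, bonded to S3, and C7 is its methyl carbon, which bears H7 and two further hydrogens. The other ethyl group has no label on its carbons. N4 bears no hydrogen in the reactant. Its second neighbour is the sulfur of a sulfonyl group, which holds two oxygens and a benzene ring, and that ring carries a fluorine opposite the sulfonyl sulfur. On the product side stands ethylene, in which C6 and C7 each hold two hydrogens. In the sulfenamide, S3 has two neighbours, an ethyl group and N4, while N4 has three: S3, the former H7 and the sulfonyl sulfur. One level serves throughout, B3LYP-D3(BJ)/def2-SVP, and the energies are electronic; each barrier stands above the reactant at its lowest located minimum; the structures are the gas-phase ones throughout, and a solvent model is laid on them in single-point calculations. For this step the calculation gives a barrier of 23.2 kcal/mol in the gas phase and of 27.3 kcal/mol in a conductor-like polarizable continuum model of acetonitrile: a change of +4.1 kcal/mol. With 95 steps of this class counted, the barrier shifts by a median of +3.5 kcal/mol, in eight of ten steps by +1.3 kcal/mol to +4.6 kcal/mol; this step belongs to those counted and lies within that span. With a further step of the class in view, the class's rule gives that step's barrier in the conductor-like model of acetonitrile as the one in the gas phase plus 3.5 kcal/mol; the margin that goes with the estimate is 2.2 kcal/mol, the span's greatest distance from the median; the margin is on the shift alone, not on how true the continuum model is; more than half of the median shift is margin here (2.2 kcal/mol of 3.5 kcal/mol): the direction carries to a further step, the size much less so. Taking this step as the case, 23.2 kcal/mol plus 3.5 kcal/mol is 26.7 kcal/mol, beside 27.3 kcal/mol computed in the conductor-like model of acetonitrile, and that leaves 0.6 kcal/mol, inside the margin; without the 3.5 kcal/mol of the rule the gap is 4.1 kcal/mol. With the geometries unchanged, a better level, ωB97M-V/def2-TZVP, gives this step a gas-phase barrier of 34.8 kcal/mol.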